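Start at the reactant end of the path, with the drawing alone: `Cl[C:2]1=[CH:6][CH2:9][CH2:1][CH:5]=[CH:3]1.O=C1OC(=O)[CH:7]=[CH:12]1>>Cl[c:2]1[cH:6][cH:9][cH:1][cH:5][cH:3]1.O=C1OC(=O)[CH2:7][CH2:12]1`. The step drawn here, read from left to right, is a transfer of two hydrogens from a dihydroarene to an alkene, drawn as one step. A name settles nothing. Look at the atoms.

The ring of `Cl[C:2]1=[CH:6][CH2:9][CH2:1][CH:5]=[CH:3]1` has six members. C2 carries the chlorine and is double-bonded to C6, and C5 is double-bonded to C3. Between those two double bonds lie C9 and C1, two saturated neighbours with two hydrogens each; the ones that matter are H9 on C9 and H1 on C1. The ring of `O=C1[CH:12]=[CH:7]C(=O)O1` has five members, four carbons and one oxygen. In it C7 and C12 are joined by a double bond, and each of them is bonded to a carbonyl carbon.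

Two bonds break and two form: H9-C9 and C1-H1 break, H9-C12 and H1-C7 form. So H9 passes from C9 to C12 and H1 passes from C1 to C7. C12-C7 drops to a single bond, `O=C1C=CC(=O)O1` becomes `O=C1CCC(=O)O1`, and the six-membered ring becomes the ring of `Clc1ccccc1`.

A drawing leaves open how high the climb is, where it peaks, and whether these bonds keep pace with one another. The terms of the calculation come next: barriers are counted from the complex of the two partners; unless something else is named they are given in electronic energy, in the gas phase, at B3LYP-D3(BJ)/def2-SVP. Bond orders are Wiberg bond orders in the IAO basis.

Now the atoms that must meet: H9 and C12, H1 and C7. How far apart are they near the reactant end, and what order do H9-C9 and C1-H1 have there? At 1% of the stretch of the path in which the bonds change the electronic energy at B3LYP-D3(BJ)/def2-SVP in the gas phase is 14.3 kcal/mol above the complex of the two partners, with H9-C12 at 1.96 Å (bond order 0.05), H1-C7 at 1.99 Å (0.04), H9-C9 at 1.11 Å (0.88), C1-H1 at 1.11 Å (0.88).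

Next comes the saddle. Where does the transition state lie? The transition state lies at 50% of the stretch of the path in which the bonds change. And how high does it stand? The calculation finds a barrier in electronic energy above the complex of the two partners at B3LYP-D3(BJ)/def2-SVP in the gas phase that comes to 28.3 kcal/mol. A second opinion comes as a barrier in electronic energy above the complex of the two partners at ωB97M-V/def2-TZVP//B3LYP-D3(BJ)/def2-SVP in the gas phase that comes to 37.0 kcal/mol.

Now test C9 against C1. Do H9-C9 and C1-H1 stand at the same stage at the saddle? H9-C9 and C1-H1 are about equally far along at the transition state. And along the whole path, do the bonds of each pair change together or one after the other? Along the path H9-C9 and C1-H1 change together, and along the path H9-C12 and H1-C7 change together. The path runs in one stage.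

What remains of H9-C9 and C1-H1 past the transition state, and what has become of H9-C12 and H1-C7? At 97% of the stretch of the path in which the bonds change the electronic energy at B3LYP-D3(BJ)/def2-SVP in the gas phase is 18.5 kcal/mol below the complex of the two partners, with H9-C12 at 1.09 Å (bond order 0.87), H1-C7 at 1.09 Å (0.87), H9-C9 at 1.88 Å (0.05), C1-H1 at 1.89 Å (0.05). At 97% of that stretch the path is not yet at its end: the energy there lies 21.1 kcal/mol above the minimum at the product end of the path. The step carries a -39.6 kcal/mol reaction energy in electronic energy between the minima at the two ends of the path at B3LYP-D3(BJ)/def2-SVP in the gas phase.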